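Start with what the drawing allows. In `C[CH:8]=[C:9]=O` the terminal carbon C8 carries a methyl group and one hydrogen, and a double bond joins it to C9, which also bears a double-bonded oxygen. In `COC[CH:4]=[O:1]` the aldehyde carbon C4 carries one hydrogen and a methoxymethyl group, and a double bond joins it to O1. The product `COC[C@@H:4]1[O:1][C:9](=O)[C@@H:8]1C` contains a four-membered ring. Two bonds form, C8-C4 and C9-O1. C8-C9 drops to a single bond, and C4-O1 drops to a single bond. The methyl group stays on C8. The methoxymethyl group stays on C4.

What can be said from these structures alone, before any calculation? Only an expectation. The forecaster reasoned that the cumulated carbonyl would make C9 strongly electrophilic. It reasoned that O1 would be the most nucleophilic site of its partner. The forecaster concluded that O1 would reach C9 first. It expected C9-O1 to change before C8-C4. One would then expect a single saddle with a path in two stages threaded through it. The forecaster pictured that saddle at a central position along the path. The forecaster expected the loss of the cumulated system and the closing of the ring to fix the height of the barrier.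

All of this remains to be tested. Four things have to be known: how high the barrier is, where the transition state stands, how many stages the path has, and in what sequence the two new bonds change. Any number needs its terms fixed first. The level is B3LYP-D3(BJ)/def2-SVP in the gas phase and the energies are given in electronic energy, unless something else is named; a barrier is counted from the complex of the two partners. By bond order is meant the Wiberg bond order in the IAO basis.

The place to begin is the top of the path. Where does it lie? The transition state lies at 31% of the stretch of the path in which the bonds change. What do the two new bonds look like there? 31% into the stretch of the path in which the bonds change, the electronic energy at B3LYP-D3(BJ)/def2-SVP in the gas phase stands at 24.8 kcal/mol above the complex of the two partners; C8-C4 is 2.34 Å long (bond order 0.30), C9-O1 is 1.78 Å long (0.44).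

How high is the barrier, and is one method enough to say so? The calculation arrives at a barrier in electronic energy above the complex of the two partners at B3LYP-D3(BJ)/def2-SVP in the gas phase that comes to 24.8 kcal/mol. Beside it stands a barrier in electronic energy above the complex of the two partners at ωB97M-V/def2-TZVP//B3LYP-D3(BJ)/def2-SVP in the gas phase that comes to 27.1 kcal/mol. For the height, the blind forecast of 30.0 kcal/mol for the barrier in electronic energy above the complex of the two partners at B3LYP-D3(BJ)/def2-SVP in the gas phase lies 5.2 kcal/mol over the calculated value. And the place of the transition state along the path? The blind forecast that the transition state would be central does not hold: judged by how far the bond changes have come, the transition state is early.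

The next thing to inspect is the same pair of bonds further along, toward the product end. What are their lengths and bond orders there? 76% into the stretch of the path in which the bonds change, the electronic energy at B3LYP-D3(BJ)/def2-SVP in the gas phase stands at 0.7 kcal/mol above the complex of the two partners; C8-C4 is 1.76 Å long (bond order 0.86), C9-O1 is 1.40 Å long (0.93).

The question now concerns the whole path: how many stages does it have? The blind forecast that the path would run in two stages does not hold: the path has a single stage.

What remains is the sequence of the two new bonds. Each has a midpoint that can be located on the path. C9-O1 is half changed at 36% of the stretch of the path in which the bonds change, and C8-C4 is half changed at 42% of that stretch. Concerning that sequence, the blind forecast that C9-O1 would change before C8-C4 along the path has the numbers leaning for it: they put C9-O1 ahead, though not by enough on every measure for a firm call.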